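The reactant `O=[C:3](O)[O:2]/[N:8]=N/O` carries a carboxyl carbon, C3, that is bound through the oxygen O2 to the nitrogen N8; N8 in turn is doubly bonded to a second nitrogen, which bears a hydroxy group. In the product `O=[C:3](O)/[N+:8](=N\O)[O-:2]` the same carbon sits directly on N8, and O2 remains attached to N8 alone, now drawn with a negative formal charge against a positive one on N8. Reading the two drawings side by side, C3-N8 forms and C3-O2 breaks, while the link between O2 and N8 is kept. The carboxyl carbon thus moves from one atom to its neighbour, and the reacting atoms C3, O2 and N8 form a ring of three atoms at the transition state.

How can such a shift be placed before its own saddle point is consulted? A set of related reactions supplies the reference.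

What makes these reactions one class: C3-N8 forms, and C3-O2 breaks; one reactant molecule; the RGD1 data set, computed anew at B3LYP-D3(BJ)/def2-SVP. Nothing else is shared by rule. The numbers of the class are counted over the 32 reactions of this class from the RGD1 data set that we have computed anew, each with a path of our own that joins its two ends.

The geometry comes before the energies. Where do the two changing bonds stand at the saddle points of that set? For the breaking bond the statistics span a 10th-percentile C3-O2 length of 1.65 Å at the transition states of the class to a 90th-percentile C3-O2 length of 2.04 Å. For the forming bond the upper end of the spread is a 90th-percentile C3-N8 length of 1.98 Å. From these statistics a value can be proposed for the present case. For the forming bond, the class card's estimate of 1.61 Å for C3-N8 at the transition state, made without this reaction, came out 0.10 Å too short. For the breaking bond, the class card's estimate of 1.71 Å for C3-O2 at the transition state, made without this reaction, came out 0.12 Å too short. The optimised saddle point of this reaction has C3-N8 at 1.71 Å and C3-O2 at 1.83 Å at the transition state. Which of the two changes has come further at that point? Bond orders are the quantity consulted for this question; the bond orders are of Wiberg's kind, in the IAO basis, at B3LYP-D3(BJ)/def2-SVP. On that scale, at the transition state, C3-O2 and C3-N8 are about equally far along. As to its place along the path, the transition state is late.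

How high is the barrier, and what does the set say of it beforehand? On conventions, what follows is electronic energy at ωB97M-V/def2-TZVP on geometries from B3LYP-D3(BJ)/def2-SVP in the gas phase wherever nothing else is named, with each barrier counted from the minimum at the reactant end of the path. The anchor is a median barrier of the class of 52.5 kcal/mol in electronic energy above the minimum at the reactant end of the path. The upper part of the distribution is marked by a 90th-percentile barrier of the class of 74.7 kcal/mol. The corresponding statistic for the energy change is a median reaction energy of the class of 21.4 kcal/mol in electronic energy. Applied to the present rearrangement, the class card's estimate of 52.5 kcal/mol for the barrier in electronic energy above the minimum at the reactant end of the path at ωB97M-V/def2-TZVP//B3LYP-D3(BJ)/def2-SVP in the gas phase, made without this reaction, came out 0.2 kcal/mol too low. How reliable is a procedure of this sort across the set? The test of leaving members out yields a mean absolute error of 7.2 kcal/mol for the card's own estimate of the barrier in electronic energy (the median of the other members), each member left out in turn. What remains is the result for the case itself. Between its two minima the calculation finds a reaction energy of 21.9 kcal/mol in electronic energy between the minima at the two ends of the path at ωB97M-V/def2-TZVP//B3LYP-D3(BJ)/def2-SVP in the gas phase. For the migration of C3 from O2 to N8 the path has a 52.7 kcal/mol barrier in electronic energy above the minimum at the reactant end of the path at ωB97M-V/def2-TZVP//B3LYP-D3(BJ)/def2-SVP in the gas phase.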